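`CC(C)O[C:5]1=[CH:6][CH2:1][N:2]=[N:7][CH2:9]1`

An isopropoxy group sits on C5, one end of the only carbon-carbon double bond in the six-membered ring of `CC(C)O[C:5]1=[CH:6][CH2:1][N:2]=[N:7][CH2:9]1`; the other end of that double bond, C6, carries a single hydrogen. The oxygen of this group is bound to C5 and to the central carbon of the isopropyl unit. The ring nitrogens N2 and N7 are joined by a double bond, and each is tied to a methylene carbon: N2 to C1, N7 to C9. C1 is bonded to C6 and C9 to C5, so the oxygen-bearing carbon stands next to C9 and two bonds away from C1. The products are the diene `[CH2:1]=[CH:6][C:5](=[CH2:9])OC(C)C` and dinitrogen, `[N:2]#[N:7]`. C1-N2 and C9-N7 break. C1-C6 rises to a double bond and C5-C9 rises to a double bond, C6-C5 drops to a single bond, and N7-N2 becomes the triple bond of dinitrogen.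

From these structures one would expect a cycloreversion, with both carbon-nitrogen bonds breaking in one stage and no intermediate. The forecaster reasoned that the ring electrons would reorganize into the diene and the triple bond in a single event. It argued that the stability of dinitrogen should make the step strongly exothermic, so the transition state should come early. The isopropoxy group should introduce some asymmetry. The forecaster reasoned that loosening C1-N2 would build electron density on the C1-C6-C5 fragment, and, mistakenly, that the oxygen lone pair on C5 would stabilize it; such a lone pair is a π donor, which stabilizes positive charge or radical character but not added electron density. Loosening C9-N7 would put the oxygen at the centre of the developing allylic fragment, which the forecaster judged less favorable. C1-N2 was therefore expected to change before C9-N7, with only mild asynchrony. The forecaster thought that the stable leaving molecule and cyclic delocalization at the transition state would lower the barrier, and it guessed a figure for that barrier in electronic energy.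

The path is now followed from the reactant end, with the two carbon-nitrogen bonds as the things to look at. Unless something else is named, an energy here is an electronic energy at B3LYP-D3(BJ)/def2-SVP in the gas phase, and a barrier is counted from the minimum at the reactant end of the path. Bond orders are Wiberg bond orders in the IAO basis and charges are IAO charges. The lengths and orders of the two breaking bonds come at the opening of the stretch. In the calculation, at 2% of the stretch of the path in which the bonds change the electronic energy at B3LYP-D3(BJ)/def2-SVP in the gas phase is 3.2 kcal/mol above the minimum at the reactant end of the path, with C1-N2 at 1.55 Å (bond order 0.90), C9-N7 at 1.60 Å (0.88).

Next comes the question of where the transition state lies. The transition state comes at 27% of the stretch of the path in which the bonds change. The blind forecast that the transition state would be early holds: judged by how far the bond changes have come, the transition state is early.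

How high is that saddle point? The calculation finds a barrier in electronic energy above the minimum at the reactant end of the path at B3LYP-D3(BJ)/def2-SVP in the gas phase that comes to 9.5 kcal/mol. Beside it stands a barrier in electronic energy above the minimum at the reactant end of the path at ωB97M-V/def2-TZVP//B3LYP-D3(BJ)/def2-SVP in the gas phase that comes to 12.7 kcal/mol. The blind forecast of 24.0 kcal/mol for the barrier in electronic energy above the minimum at the reactant end of the path at B3LYP-D3(BJ)/def2-SVP in the gas phase came out 14.5 kcal/mol too high.

The next matter is the sequence of the two breaking bonds. C1-N2 reaches half of its change at 37% of the stretch of the path in which the bonds change, and C9-N7 reaches half of its change at 34% of that stretch. At the transition state, C9-N7 and C1-N2 are about equally far along. The blind forecast that C1-N2 would change before C9-N7 along the path stays open: the calculation does not settle it.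

Toward the product end the same two bonds are again the place to look. Close to that end, at 95% of the stretch of the path in which the bonds change the electronic energy at B3LYP-D3(BJ)/def2-SVP in the gas phase is 24.0 kcal/mol below the minimum at the reactant end of the path, with C1-N2 at 2.48 Å (bond order 0.06), C9-N7 at 2.50 Å (0.06). For the path as a whole, the blind forecast that the path would run in one stage holds: the path has a single stage.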